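`C[Si](C)(C)O[C:5](=[CH2:3])[O:4][CH2:1]/[CH:8]=[CH:6]/C(F)(F)F`

How can one saddle point carry several barriers, and which do I quote?

Begin with the ring of six atoms in which the bonds change: C3, C5, O4, C1, C8 and C6, in `C[Si](C)(C)O[C:5](=[CH2:3])[O:4][CH2:1]/[CH:8]=[CH:6]/C(F)(F)F>>C[Si](C)(C)O[C:5]([CH2:3][C@H:6](C(F)(F)F)[CH:8]=[CH2:1])=[O:4]`. C3-C6 forms and O4-C1 breaks. C5-O4 and C1-C8 each rise to a double bond, and C3-C5 and C8-C6 each drop to a single bond. The trifluoromethyl group stands on C6. The step drawn here, read from left to right, is a Claisen-type [3,3]-sigmatropic rearrangement of an allyl vinyl or allyl aryl ether, sulfide or amine. At the saddle point the ring is a boat.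

So three questions are open. How high is that saddle point? How does the number change from one kind of energy to the next? From which minimum is it counted?

Let me fix the terms before any number: unless something else is named, barriers are counted from the reactant at its lowest located minimum and given in electronic energy, in the gas phase, at ωB97M-V/def2-TZVP//B3LYP-D3(BJ)/def2-SVP. Bare electronic energy comes first, and the calculation gives a 27.8 kcal/mol barrier at ωB97M-V/def2-TZVP//B3LYP-D3(BJ)/def2-SVP in the gas phase, in electronic energy, above the reactant at its lowest located minimum. With zero-point energy the step has a 26.4 kcal/mol barrier at ωB97M-V/def2-TZVP//B3LYP-D3(BJ)/def2-SVP in the gas phase, in electronic energy with zero-point energy, above the reactant at its lowest located minimum. Enthalpy brings a 26.2 kcal/mol barrier at ωB97M-V/def2-TZVP//B3LYP-D3(BJ)/def2-SVP in the gas phase, in enthalpy, above the reactant at its lowest located minimum. Free energy comes next, with a 26.9 kcal/mol barrier at ωB97M-V/def2-TZVP//B3LYP-D3(BJ)/def2-SVP in the gas phase, in free energy (harmonic, 1 atm), above the reactant at its lowest located minimum. The treatment of the low modes gives a 26.8 kcal/mol barrier at ωB97M-V/def2-TZVP//B3LYP-D3(BJ)/def2-SVP in the gas phase, in free energy (low modes after Grimme, 1 atm), above the reactant at its lowest located minimum.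

The standard state names the concentration or pressure at which each species is taken when its free energy is quoted. Changing it gives a 26.9 kcal/mol barrier at ωB97M-V/def2-TZVP//B3LYP-D3(BJ)/def2-SVP in the gas phase, in free energy (harmonic, 1 M), above the reactant at its lowest located minimum. With both changes the step has a 26.8 kcal/mol barrier at ωB97M-V/def2-TZVP//B3LYP-D3(BJ)/def2-SVP in the gas phase, in free energy (low modes after Grimme, 1 M), above the reactant at its lowest located minimum.

Now the zero. So far every count began where the convention puts it. The minimum at the reactant end of the path is a starting point of its own, and from there the calculation has a 27.0 kcal/mol barrier at ωB97M-V/def2-TZVP//B3LYP-D3(BJ)/def2-SVP in the gas phase, in electronic energy, above the minimum at the reactant end of the path.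

Where does the step lead? It ends in `C=C[C@H](CC(=O)O[Si](C)(C)C)C(F)(F)F`. The step has a -35.0 kcal/mol reaction energy at ωB97M-V/def2-TZVP//B3LYP-D3(BJ)/def2-SVP in the gas phase, in electronic energy, between the minima at the two ends of the path. The same step shows a -35.4 kcal/mol reaction energy at B3LYP-D3(BJ)/def2-SVP in the gas phase, in electronic energy, between the minima at the two ends of the path.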